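`N#C[S@:1](=O)[O:3][CH2:5][C:9]#[CH:4]`

The sulfur S1 of the reactant bears a cyano group and a doubly bonded oxygen, and its third neighbour, O3, carries a propargyl chain: the methylene C5, then the alkyne carbon C9, then the terminal alkyne carbon C4 with its hydrogen. The reaction as drawn is `N#C[S@:1](=O)[O:3][CH2:5][C:9]#[CH:4]>>N#C[S:1](=O)([CH:4]=[C:9]=[CH2:5])=[O:3]`. The step drawn here, read from left to right, is a [2,3] rearrangement of a propargyl sulfinate to an allenyl sulfone. The C5-O3 bond breaks and the C4-S1 bond forms, so the chain ends up bound to sulfur through its alkyne terminus. At the saddle point, S1, O3, C5, C9 and C4 form a ring of five atoms. O3-S1 rises to a double bond, C9-C5 rises to a double bond, and the C4-C9 triple bond drops to a double bond. In the product `[CH2:5]=[C:9]=[CH:4][S:1](=O)(=[O:3])C#N`, S1 bears two doubly bonded oxygens, C4 bears S1 and one hydrogen, and C5 is the methylene end of the allene. Geometries from B3LYP-D3(BJ)/def2-SVP; on them electronic energies in the gas phase, barriers from the reactant at its lowest located minimum. The barrier of this step: 38.9 kcal/mol at B3LYP-D3(BJ)/def2-SVP; 37.5 kcal/mol at ωB97M-V/def2-TZVP; the move, -1.4 kcal/mol. In its class the 85 steps computed alike have a median move of -4.6 kcal/mol; eight of ten of those steps lie between -6.4 kcal/mol and +0.5 kcal/mol: this step lies inside that span. In size the class's median move, -4.6 kcal/mol, stays under the allowance, so the allowance matters more; for a next step computed alike, put the ωB97M-V/def2-TZVP barrier at the B3LYP-D3(BJ)/def2-SVP barrier plus the class's median, allowance 5.1 kcal/mol: eight of ten or more of the steps counted came within the allowance. By themselves this step's two barriers differ by 1.4 kcal/mol; adding the median gives 34.3 kcal/mol and leaves 3.2 kcal/mol: within the allowance; for this one step adding the median widens the miss. This step is one of the 85 steps counted.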